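`CC(C)/[CH:1]=[S+:9]/[O-:5].CCC[CH:3]=[CH2:2]>>CCC[C@@H:3]1[C@@H:1](C(C)C)[S:9][O:5][CH2:2]1`

`CC(C)/[CH:1]=[S+:9]/[O-:5].C1CC1[CH:3]=[CH2:2]>>CC(C)[C@@H:1]1[S:9][O:5][CH2:2][C@H:3]1C1CC1`

Read from left to right, both reactions drawn here are of one class: each is a 1,3-dipolar cycloaddition of a sulfine (a thiocarbonyl oxide) to an alkene.

The single change between the two structures is the group on C3: an unbranched chain of three carbons in the propyl member, and a three-membered carbon ring joined through one of its ring carbons in the cyclopropyl member. The sulfine is the same molecule in both reactions: C1 carries an isopropyl group and a hydrogen and is double-bonded to S9, which bears a formal positive charge, while O5, bonded to S9, bears a formal negative charge. The alkene partner has C3 double-bonded to the terminal methylene carbon C2. In both members two bonds form, C1-C3 and O5-C2, and no bond is drawn as breaking. C1-S9 drops to a single bond, and C3-C2 drops to a single bond. The changed group stands directly on C3, an atom that gains a bond, and no bond within the group is drawn as changing. Each product is neutral and holds a saturated five-membered ring of C1, S9, O5, C2 and C3, with the isopropyl group on C1 and the propyl or cyclopropyl group on C3.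

The numbers compared are electronic energies at B3LYP-D3(BJ)/def2-SVP; a gap is called only where it is larger than 1.0 kcal/mol; the geometries come from the gas phase for both media; the two barriers have the same kind of zero: the separated molecules. In the gas phase the barrier is 11.0 kcal/mol for the propyl member and 12.2 kcal/mol for the cyclopropyl member; the gap is 1.2 kcal/mol, and the lower barrier is the propyl member's. In a conductor-like polarizable continuum model of acetonitrile, the propyl member has a barrier of 12.7 kcal/mol and the cyclopropyl member one of 14.5 kcal/mol; between the two lies a gap of 1.8 kcal/mol, the propyl member being the lower. With the change of medium the propyl member's barrier moves by +1.7 kcal/mol and the cyclopropyl member's by +2.3 kcal/mol: the gap (the cyclopropyl member's barrier less the propyl member's) goes from +1.2 kcal/mol to +1.8 kcal/mol and so moves by 0.6 kcal/mol. With 436 pairs of 356 reactions of this class counted, a barrier's move has a median size of 2.2 kcal/mol, a gap's move one of 0.7 kcal/mol, and eight of ten gaps move by no more than 1.1 kcal/mol; the order that is called in the gas phase, in 297 pairs, stands in the conductor-like model of acetonitrile in 252, is turned round in none and is too close to call in 45; this pair is one of those counted. For a further pair of this class, the gap in the conductor-like model of acetonitrile is usually found within 1.1 kcal/mol of the gap in the gas phase; a barrier by itself moves by 2.2 kcal/mol in the median, at least twice as far as a gap (0.7 kcal/mol); these numbers are on the change of medium alone, not on how true the continuum model is. For this pair the gap's move is 0.6 kcal/mol: within the 1.1 kcal/mol that covers eight cases of ten; the propyl member has the lower barrier in the gas phase and in the conductor-like model of acetonitrile alike: the order holds.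

How often such an estimate holds was counted on some computed cases of the class; for further cases it may hold less often.

A basis as small as def2-SVP describes oxidised sulfur poorly. The gas-phase barriers are better taken from ωB97M-V/def2-TZVP, which on the same geometries gives 21.8 kcal/mol for the propyl member and 23.4 kcal/mol for the cyclopropyl member.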